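Start with what you can read off the drawing, `C=C[N:9]=[N+:7]=[N-:6].NC(=O)[CH:3]=[CH2:5]>>C=C[N:9]1[N:7]=[N:6][C@H:3](C(N)=O)[CH2:5]1`, and ask which groups sit at the reacting atoms. The step drawn here, read from left to right, is a 1,3-dipolar cycloaddition of an azide to an alkene.

What do you have on the left? The azide `C=C[N:9]=[N+:7]=[N-:6]` has a vinyl group on N9, which heads the chain of three nitrogens N9, N7 and N6; N7 carries the formal positive charge and N6, at the free end, the formal negative charge. Its partner, the acrylamide `[CH2:5]=[CH:3]C(N)=O`, has the amide group on C3, which also carries one hydrogen, and C5 is the methylene end of the double bond.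

And on the right? The product `C=C[N:9]1[CH2:5][C@@H:3](C(N)=O)[N:6]=[N:7]1` is one molecule with no formal charges and a ring of five atoms: N9, N7, N6, C3 and C5, with the ring's double bond between N7 and N6.

Which bonds are new? N9-C5 forms, joining the nitrogen with the vinyl group to the methylene end, and N6-C3 forms, joining the terminal nitrogen to the carbon with the amide group. Which are gone? Two double bonds: N9-N7 drops to a single bond, and C5-C3 drops to a single bond.

What is new at C3? It is a stereocentre in the product, drawn with one definite configuration, its four partners being N6, C5, the amide carbon and hydrogen.

One set of geometries, optimised at B3LYP-D3(BJ)/def2-SVP, serves both levels; reaction energies are differences between the separate, relaxed molecules of the two sides; all energies are electronic energies in the gas phase. The reaction energy of this step is -33.7 kcal/mol at B3LYP-D3(BJ)/def2-SVP, -26.9 kcal/mol at B3LYP-D3(BJ)/def2-TZVP: the reaction energy shifts by +6.8 kcal/mol. Over 636 counted steps of this class, the median shift is +6.8 kcal/mol, with eight of ten between +6.1 kcal/mol and +8.1 kcal/mol; this step is among those counted and lies inside that span. For a further step of this class, add 6.8 kcal/mol to the value at B3LYP-D3(BJ)/def2-SVP, and the result estimates its reaction energy at B3LYP-D3(BJ)/def2-TZVP; the margin is 1.3 kcal/mol (how far the span above reaches from its median); the margin tells how well the one level can stand in for the other in this class, not how accurate either is. On this step -33.7 kcal/mol plus 6.8 kcal/mol gives -26.9 kcal/mol, which is the value computed at B3LYP-D3(BJ)/def2-TZVP to the tenth.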